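`C/[N:1]=[C:9](\C)[CH-:7][N+:4]#[C:8]c1cccc(C(F)(F)F)c1`

The bonds to be made and broken are read at C8, N1, C9, C7 and N4 in the drawing: `C/[N:1]=[C:9](\C)[CH-:7][N+:4]#[C:8]c1cccc(C(F)(F)F)c1>>C[n:1]1[c:9](C)[cH:7][n:4][c:8]1-c1cccc(C(F)(F)F)c1`. The step drawn here, read from left to right, is a ring closure of a C-imidoyl nitrile ylide to an imidazole.

On the product side C8-N1 is new, and it closes the ring. The drawing shows no atom leaving its partner, and the bonds that are gone are multiple bonds, which give way to bonds of another order between the same atoms.

On the left stands an open chain, neutral overall, with two formal charges on neighbouring atoms: minus at C7 and plus at N4. N1 carries a methyl group and a double bond to C9. C9 carries a second methyl group and a single bond to C7. C7 carries one hydrogen. N4 has a single bond to C7 and a triple bond to C8. C8 carries the aryl ring, whose trifluoromethyl group stands meta to that link.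

The imidazole on the right is a five-membered ring with no formal charges. Its ring atoms, in sequence, are N1, C9, C7, N4 and C8. N1 now has three bonds to carbon, N4 has two, and C8 stands between the two nitrogens. In one alternating drawing of the ring, C9-N1 drops to a single bond, C7-C9 rises to a double bond, and the triple bond C8-N4 becomes a double bond.

One set of geometries, optimised at B3LYP-D3(BJ)/def2-SVP, serves both levels; all energies are electronic energies in the gas phase; by reaction energy is meant the difference between the reactant and the product, each at its lowest located minimum. At B3LYP-D3(BJ)/def2-SVP this step's reaction energy is -61.3 kcal/mol; at B3LYP-D3(BJ)/def2-TZVP it is -58.5 kcal/mol: a shift of +2.8 kcal/mol. For this class (43 counted steps), the same change of level shifts the reaction energy by +3.0 kcal/mol in the median, by +2.6 kcal/mol to +3.6 kcal/mol in eight of ten; this step, one of those counted, lies inside that span. With a further step of this class in hand, add 3.0 kcal/mol to the value at B3LYP-D3(BJ)/def2-SVP, and the result estimates that step's reaction energy at B3LYP-D3(BJ)/def2-TZVP, give or take 0.6 kcal/mol, that span's farthest reach from its median; the margin tells how well the one level can stand in for the other in this class, not how accurate either is. For this step the rule yields -61.3 kcal/mol plus 3.0 kcal/mol, that is -58.3 kcal/mol, where B3LYP-D3(BJ)/def2-TZVP gives -58.5 kcal/mol; the two values lie 0.2 kcal/mol apart, inside the margin. With the geometries unchanged, a better level, ωB97M-V/def2-TZVP, gives this step a reaction energy of -68.0 kcal/mol.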